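The bonds to be broken in `COC(=O)[C:2]1=[C:3](OC(C)=O)[CH2:5][C:4](=O)[O:9][CH2:6]1>>COC(=O)[C:2]([C:3](OC(C)=O)=[CH2:5])=[CH2:6].O=[C:4]=[O:9]` are C5-C4 and C6-O9, and no bond forms between atoms that are apart in the reactant. As drawn, from left to right, this step is a retro-hetero-Diels-Alder loss of carbon dioxide from a 3,6-dihydro-2-pyranone to a diene. The reactant `COC(=O)[C:2]1=[C:3](OC(C)=O)[CH2:5][C:4](=O)[O:9][CH2:6]1` is a six-membered ring of five carbon atoms and one oxygen atom, read round as C2, C3, C5, C4, O9 and C6. C2 and C3 are joined by the one carbon-carbon double bond of the ring. C2 carries the methyl ester group, and C3 carries the acetoxy group through its oxygen atom. C5 and C6 are methylene carbons: C5 lies between C3 and the carbonyl carbon C4, and C6 lies between C2 and the ring oxygen O9. C4 bears a carbonyl oxygen atom in addition to O9, and this stretch of the ring is a lactone. Both bonds to be broken are ring bonds, and the O9-C4 link between them leaves as one unit with the carbonyl oxygen atom. One product is carbon dioxide, `O=[C:4]=[O:9]`; the other is the open-chain diene `[CH2:5]=[C:3](OC(C)=O)[C:2](=[CH2:6])C(=O)OC`. O9-C4 rises to a double bond, and C4 now bears two oxygen atoms and nothing else. C5-C3 and C2-C6 each rise to a double bond, C3-C2 drops to a single bond, and C5 and C6 are now terminal methylene ends. B3LYP-D3(BJ)/def2-SVP for energies, geometries and harmonic frequencies alike, an ideal gas at 298.15 K and 1 atm; in this class one molecule passes through the saddle point, and barriers count from the reactant at its lowest located minimum. A free energy of activation holds more than the electronic barrier: the changes in zero-point energy and thermal enthalpy, and the entropy change times minus the temperature. This step's barrier is 39.4 kcal/mol in electronic energy and 37.2 kcal/mol in free energy: a correction of -2.2 kcal/mol. Among 491 steps of this class the correction runs from -2.9 kcal/mol to -1.4 kcal/mol in four cases of five, with -2.2 kcal/mol as its median; the step told here lies inside that range. On a further step of the class take 2.2 kcal/mol off the electronic barrier and keep a margin of 0.8 kcal/mol: that held in at least four of five counted steps. 39.4 kcal/mol less 2.2 kcal/mol leaves 37.2 kcal/mol; computed: 37.2 kcal/mol; the gap, 0.0 kcal/mol, lies inside the margin.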